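`c1ccc([C:6]#[N+:4][CH2-:5])cc1.CC[C:1]#[CH:9]>>CC[C:1]1=[CH:9][CH2:5][N:4]=[C:6]1c1ccccc1` and `c1ccc([C:6]#[N+:4][CH2-:5])cc1.CS[C:1]#[CH:9]>>CS[C:1]1=[CH:9][CH2:5][N:4]=[C:6]1c1ccccc1`

Each of the two reactions drawn here, read from left to right, is a 1,3-dipolar cycloaddition of a nitrile ylide to an alkyne.

Both the ethyl member and the methylthio member start from one and the same nitrile ylide, in which a phenyl ring stands on C6, C6 is triply bonded to N4, and N4 is joined to the methylene end C5. N4 bears the formal positive charge and C5 the formal negative charge. The partner in each member is a terminal alkyne, with C1 and C9 joined by the triple bond and a hydrogen on C9. Two bonds form in each reaction: C6-C1 closes one side of the new ring, and C5-C9 closes the other. No bond is drawn as breaking. C1-C9, triple in the alkyne, is drawn double in the product, and the carbon-nitrogen triple bond of the ylide is drawn double as well. The one group that is changed stands on C1: an ethyl group, attached through carbon, in the ethyl member, and a methylthio group, attached through sulfur, in the methylthio member. C1 is itself a reacting atom, one that gains a bond. Each product is a five-membered ring holding one nitrogen and two double bonds. In each product the phenyl ring stays on C6 and the changed group on C1, the two being neighbours in the ring.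

The kind of energy and the medium stay the same throughout: electronic energy, in the gas phase; no lower barrier is named where the two lie within 1.0 kcal/mol; each structure is the one optimised at B3LYP-D3(BJ)/def2-SVP, whatever the level of its energy; a barrier means, for both members, the height above the separated molecules. At M06-2X/def2-TZVP, the ethyl member has a barrier of 9.7 kcal/mol and the methylthio member one of 5.2 kcal/mol; between the two lies a gap of 4.5 kcal/mol, the methylthio member being the lower. The barriers at ωB97M-V/def2-TZVP are 9.1 kcal/mol for the ethyl member and 4.7 kcal/mol for the methylthio member: the two lie 4.4 kcal/mol apart, and the methylthio member has the lower barrier. Between M06-2X/def2-TZVP and ωB97M-V/def2-TZVP the two barriers move by -0.6 kcal/mol (the ethyl member) and -0.5 kcal/mol (the methylthio member): the gap (the methylthio member's barrier less the ethyl member's) goes from -4.5 kcal/mol to -4.4 kcal/mol and so moves by 0.1 kcal/mol. Taking the counted pairs of the class together, 218 pairs of 239 reactions, the same change of level moves a barrier by 0.4 kcal/mol in the median and a pair's gap by 0.2 kcal/mol, sizes without sign; eight of ten gaps move by 0.3 kcal/mol or less; of the 131 pairs whose gap is called at M06-2X/def2-TZVP, the order at ωB97M-V/def2-TZVP is the same in 126, the reverse in none and too close to call in 5; the count takes in this pair too. With a further pair of the class in view, the estimate of the gap at ωB97M-V/def2-TZVP is the gap at M06-2X/def2-TZVP, to within 0.3 kcal/mol in eight cases of ten; a barrier by itself moves by 0.4 kcal/mol in the median, at least twice as far as a gap (0.2 kcal/mol); the 0.3 kcal/mol comes from the spread of the gaps' moves and says nothing of the error of either level. The gap of this pair moves by 0.1 kcal/mol, which lies within the 0.3 kcal/mol that covers eight cases of ten; the order of the two holds, with the methylthio member the lower at M06-2X/def2-TZVP as at ωB97M-V/def2-TZVP.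

How often such an estimate holds was counted on some computed cases of the class; for further cases it may hold less often.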